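`COC(=O)C[C:9]#[C:1][CH2:6][O:4][C:2](C)=[CH2:7]>>COC(=O)C[C:9]([CH2:7][C:2](C)=[O:4])=[C:1]=[CH2:6]`

`C[C:2](=[CH2:7])[O:4][CH2:6][C:1]#[C:9]c1ccc(Br)cc1>>C[C:2]([CH2:7][C:9](c1ccc(Br)cc1)=[C:1]=[CH2:6])=[O:4]`

Read from left to right, both reactions drawn here are of one class: each is a propargyl Claisen-type [3,3]-sigmatropic rearrangement to an allene.

One thing differs between the two starting ethers: the group on C9, an alkyne carbon that gains a bond in the reaction. In the (methoxycarbonyl)methyl member, C9 carries a methylene that leads to a methyl ester. In the 4-bromophenyl member, C9 carries a benzene ring directly, with bromine opposite the point of attachment. The rest of the molecule is common to both. O4 links C6, a methylene, to C2, and C2 carries a methyl group and a double bond to the terminal methylene C7. C6 is bonded to C1, and C1 is joined to C9 by the triple bond. The reacting atoms run as a chain of six from C7 to C9. In both reactions, C7-C9 forms and O4-C6 breaks. C2-O4 rises to a double bond, C7-C2 drops to a single bond, C6-C1 rises to a double bond, and C1-C9 goes from triple to double. In each product, C6, C1 and C9 make up the allene, with C6 as its terminal methylene. C9 keeps the varied group and now also carries C7, the methylene of a methyl ketone whose carbonyl is C2-O4.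

Each structure is optimised at B3LYP-D3(BJ)/def2-SVP, and the harmonic frequencies are computed on it at the same level; the level and the medium stay the same throughout: B3LYP-D3(BJ)/def2-SVP, in the gas phase; no lower barrier is named where the two lie within 1.0 kcal/mol; the two barriers have the same kind of zero: the reactant at its lowest located minimum; for the free energies every molecule counts as an ideal gas at 1 atm and 298.15 K.

In electronic energy one finds a barrier of 25.3 kcal/mol for the (methoxycarbonyl)methyl member and of 28.2 kcal/mol for the 4-bromophenyl member: the two lie 2.9 kcal/mol apart, and the (methoxycarbonyl)methyl member has the lower barrier.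

For the (methoxycarbonyl)methyl member the barrier in free energy is 25.6 kcal/mol, for the 4-bromophenyl member it is 28.2 kcal/mol, a gap of 2.6 kcal/mol with the (methoxycarbonyl)methyl member as the lower.

With the change of the kind of energy the (methoxycarbonyl)methyl member's barrier moves by +0.3 kcal/mol and the 4-bromophenyl member's by 0.0 kcal/mol; with its sign, as the 4-bromophenyl member's barrier less the (methoxycarbonyl)methyl member's, the gap reads +2.9 kcal/mol and then +2.6 kcal/mol: a move of 0.3 kcal/mol.

Among 100 counted pairs that 73 reactions of the class form, the median size of a barrier's move is 0.9 kcal/mol, that of a gap's move 0.6 kcal/mol; 0.9 kcal/mol or less is the move of eight gaps in ten; taken over the 77 pairs whose gap is called in electronic energy: the same order in free energy in 69, the other order in none, too close to call in 8; this pair is one of those counted.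

With a further pair of the class in view, take the gap in electronic energy as the estimate of the gap in free energy, usually to within 0.9 kcal/mol; a single barrier moves further, though by less than twice as much: 0.9 kcal/mol in the median against 0.6 kcal/mol; none of these numbers says how accurate the harmonic treatment is.

This pair's own move of the gap, 0.3 kcal/mol, lies within the 0.9 kcal/mol that covers eight cases of ten; the (methoxycarbonyl)methyl member has the lower barrier in electronic energy and in free energy alike: the order holds.

How often such an estimate holds was counted on some computed cases of the class; for further cases it may hold less often.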